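On seeing `c1(/[N:10]=[CH:5]\c2cnn(n2)-c2ccccc2)ccc(cc1)F.[N:8]1([C:7]2CCCC[CH:4]=2)[C@H]([C:2]([OH:9])=O)CCC1>>c1cc(ccc1[NH:10][C@@H:5](c1cnn(n1)-c1ccccc1)[C@H:4]1/[C:7](=[N+:8]2/[C@@H](CCC2)[C:2]([O-:9])=O)CCCC1)F`, the forecaster thought of the carboxylic acid as the group that would spare N10 a bare negative charge. The drawing shows an addition of a proline enamine to an imine. As drawn, C5-C4 forms, N10-H9 forms and H9-O9 breaks. In the reactants C7-C4 is a double bond, and in the product it is a single bond. N8-C7 turns into a double bond and N10-C5 becomes a single bond. The product carries a positive formal charge on N8 and a negative one on O9.

The forecaster judged the enamine to be a strong donor, with the lone pair on N8 pushing charge into C4. It reasoned that the triazole on C5 would activate the imine, and it thought the fluoroaryl group would leave N10 only moderately basic. Without the acid, an unfavourable amide-like anion would build up on N10. That charge should be neutralised as it develops, and this should lower the barrier. Against that, the forecaster expected a cost for the charge separation in the product, and it thought internal ion pairing would offset part of this. It should also cost something to reorganise the contact between the acid and N10 in the reactants. The forecaster judged these terms together and fixed on one figure for the barrier.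

For the proton, the forecaster reasoned that N10 would become much more basic as C4 and C5 approach. It expected the proton near the middle of the span from oxygen to nitrogen. It guessed a clearly stretched H9-O9 bond and an N10-H9 bond slightly longer than that. The forecaster argued that proton transfer would run just behind carbon-carbon bond formation or roughly level with it.

The neural network potential OrbMol v2 yielded both energies and geometries. Barriers start from the complex of both partners, as gas-phase electronic energy, unless said otherwise. The balance of the step is a reaction energy of -3.5 kcal/mol, from the first minimum to the last. For the height of the saddle point, the computation yields an 18.2 kcal/mol barrier; the blind guess of 12.0 kcal/mol for the barrier was 6.2 kcal/mol too low. The path was followed from a single starting conformer.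

Turning to the structure of the saddle point, Wiberg bond orders come from GFN2-xTB. Around the enamine, the computed structure has a bond order of 1.45 for C7-C4 at the transition state and a bond order of 1.30 for N8-C7. At the imine the saddle point shows a bond order of 1.49 for N10-C5, and at the acid group it shows a bond order of 1.34 for O9-C2. The forming carbon-carbon bond appears with C5-C4 measuring 2.30 Å at the saddle and a bond order of 0.27 for C5-C4. The product has C5-C4 measuring 1.57 Å in the path's last minimum.

The proton H9 remains. The two bonds to it show a bond order of 0.55 for N10-H9 at the saddle and a bond order of 0.32 for H9-O9. By bond order, proton transfer runs ahead of carbon-carbon bond formation, so the guess that it would be just behind or roughly level did not hold. On the nitrogen side the product has N10-H9 at 1.02 Å at the path's product end. The saddle point has N10-H9 measuring 1.18 Å in the transition structure; the forecast of 1.30 Å for N10-H9 proved 0.12 Å too long. On the oxygen side the reactants have an H9-O9 distance of 0.99 Å in the path's first minimum. The optimised transition state places H9-O9 at 1.31 Å at the transition state, and the guess of 1.22 Å for H9-O9 lay 0.09 Å too short. The potential imitates ωB97M-V with def2-TZVPD. A shift fitted to DFT on similar steps lowered the energy of the saddle point by three tenths of a kcal/mol.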